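I read the drawing. The sulfine `CC(C)/[CH:3]=[S+:9]/[O-:6]` carries an isopropyl group on C3, and S9 links C3 to O6. The alkene `C1CC([CH:8]=[CH2:7])C1` has a bare methylene end at C7 and a cyclobutyl ring on C8. Its counterpart in the other member is `CN(C)C(=O)[CH:8]=[CH2:7]`, with C7 again a bare methylene end and a dimethylcarbamoyl group on C8. That is the one change. It sits on C8, an atom that gains a bond. The sulfine stays the same in both. I write out the cyclobutyl case as drawn: `CC(C)/[CH:3]=[S+:9]/[O-:6].C1CC([CH:8]=[CH2:7])C1>>CC(C)[C@@H:3]1[S:9][O:6][C@@H:8](C2CCC2)[CH2:7]1`. C3-C7 forms and O6-C8 forms. A ring of five atoms closes, holding C3, S9, O6, C8 and C7.

Now I ask what one would expect from the structures alone. The forecaster reasoned that the cyclobutyl alkene would offer no polarization to help the forming C3-C7 bond. The forecaster reasoned that a conjugated carbonyl would lower the empty orbital of the alkene and concentrate its coefficient on C7. It reasoned that the nitrogen lone pair would push back into the carbonyl and temper the activation. The forecaster expected the dimethylcarbamoyl member to have the lower barrier, and it expected that tempering to limit the gap.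

Energies are given in electronic energy at ωB97M-V/def2-TZVP//B3LYP-D3(BJ)/def2-SVP in the gas phase, unless something else is named, and a barrier is counted from the separated molecules. The members are compared by their exo transition states, and the endo ones are left out. The blind forecast that the dimethylcarbamoyl member would have the lower barrier holds: the barrier in electronic energy above the separated molecules at ωB97M-V/def2-TZVP//B3LYP-D3(BJ)/def2-SVP in the gas phase for the cyclobutyl member, 18.2 kcal/mol, is higher than that for the dimethylcarbamoyl member, 13.4 kcal/mol. On the size of the gap, the blind forecast of 4.0 kcal/mol for the gap by which the dimethylcarbamoyl member would lie below the other, both barriers taken in electronic energy above the separated molecules at ωB97M-V/def2-TZVP//B3LYP-D3(BJ)/def2-SVP in the gas phase, came out 0.8 kcal/mol too small, which counts as a hit. I fix the difference between the members: the barrier in electronic energy above the separated molecules at ωB97M-V/def2-TZVP//B3LYP-D3(BJ)/def2-SVP in the gas phase of the cyclobutyl member lies 4.8 kcal/mol above that of the dimethylcarbamoyl member.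

Now I look inside each transition state. The bond orders are of Wiberg's kind, in the IAO basis and the charges are IAO charges, at B3LYP-D3(BJ)/def2-SVP. The transition state is early in both members. The two members are about the same in the mean share of their change in bond order that the two forming bonds have made, the charge on C3 and the charge on O6, all at the transition state. Next I take the two forming bonds, O6-C8 and C3-C7. How evenly do they change? The synchronicity at the transition state of the cyclobutyl member, 0.83, is larger than that at the transition state of the dimethylcarbamoyl member, 0.74. In the dimethylcarbamoyl member I can also place one against the other. C3-C7 is further along than O6-C8 at the transition state of the dimethylcarbamoyl member. Where does the step end? The reaction energy in electronic energy between the separate, relaxed molecules of the two sides at ωB97M-V/def2-TZVP//B3LYP-D3(BJ)/def2-SVP in the gas phase for the dimethylcarbamoyl member, -38.2 kcal/mol, and that for the cyclobutyl member, -37.9 kcal/mol, are about the same.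

The changed group stands on C8. The next atom to ask about is C8. The charge on C8 at the transition state of the cyclobutyl member, -0.05 e, is more positive than that at the transition state of the dimethylcarbamoyl member, -0.12 e. One reacting atom remains, the methylene end C7. The charge on C7 at the transition state of the cyclobutyl member, -0.31 e, is more negative than that at the transition state of the dimethylcarbamoyl member, -0.27 e. Does the barrier go along with the charge on C7 here?

In this pair the lower barrier in electronic energy above the separated molecules at ωB97M-V/def2-TZVP//B3LYP-D3(BJ)/def2-SVP in the gas phase goes with the less negative charge on C7 at the transition state.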